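Let us put the step on the board, with the bonds to make and to break: `CC(=O)[N:5]=[S@@:8](C1CC1)[CH2:6][C:4](C)=[CH2:2]>>CC(=O)[N:5]([CH2:2][C:4](C)=[CH2:6])[S:8]C1CC1`. C2-N5 has to form and C6-S8 has to break. We read the left side atom by atom. S8 carries the cyclopropyl group, N5 and the methylene carbon C6, and N5 carries the acetyl group. C6 is joined to C4, C4 bears a methyl group, and C4 is double bonded to the terminal methylene carbon C2. Now the right side. N5 is bonded to C2, to S8 and to the acetyl group, S8 still carries the cyclopropyl group, and the double bond runs between C4 and C6. C4-C6 rises to a double bond, and C2-C4 and N5-S8 each drop to a single bond. The three carbons C2, C4 and C6 stay in one chain, bound to S8 through C6 on the left and to N5 through C2 on the right. The step drawn here, read from left to right, is a [2,3] rearrangement of an allyl sulfilimine to an N-allyl sulfenamide.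

With the drawing read, we have questions of timing and height for the board, and we need our terms for them. Here the level is B3LYP-D3(BJ)/def2-SVP in the gas phase, energies are told in electronic energy and a barrier is measured from the minimum at the reactant end of the path, save where something else is named. By bond order is meant the Wiberg bond order in the IAO basis, by charge the IAO charge. The path runs in one stage.

We start with the two bonds at the centre of the drawing. Do C2-N5 and C6-S8 change together, or one after the other? Along the path C6-S8 changes before C2-N5. We can put a place on each: for the bond that breaks, C6-S8 is half changed at 43% of the stretch of the path in which the bonds change, and for the bond that forms, C2-N5 is half changed at 69% of that stretch.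

Now we walk the path from the reactant end and stop to look at the distance between C2 and N5 and the one between C6 and S8. 50% into the stretch of the path in which the bonds change, the electronic energy at B3LYP-D3(BJ)/def2-SVP in the gas phase stands at 13.6 kcal/mol above the minimum at the reactant end of the path; C2-N5 is 2.34 Å long (bond order 0.24), C6-S8 is 2.49 Å long (0.36).

Where does the transition state lie? 57% of the stretch of the path in which the bonds change lies before the transition state. How high does it stand? The calculation gives a 13.9 kcal/mol barrier at B3LYP-D3(BJ)/def2-SVP in the gas phase, in electronic energy, above the minimum at the reactant end of the path. Right beside that number stands a 25.5 kcal/mol barrier at ωB97M-V/def2-TZVP//B3LYP-D3(BJ)/def2-SVP in the gas phase, in electronic energy, above the minimum at the reactant end of the path. Which of our two bonds has come further at the saddle point? At the transition state, C6-S8 is further along than C2-N5. And where does the saddle point sit between the two ends, judged by bond order? Early or late is judged here by the bond orders: on average the two forming and breaking bonds have come 48% of their way at the transition state (early under 40%, late over 60%), which makes it central; the place on the way, in per cent of the stretch, is a second measure.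

We walk on and look again at C2-N5 and C6-S8. 98% into the stretch of the path in which the bonds change, the electronic energy at B3LYP-D3(BJ)/def2-SVP in the gas phase stands at 3.0 kcal/mol below the minimum at the reactant end of the path; C2-N5 is 1.54 Å long (bond order 0.91), C6-S8 is 2.88 Å long (0.03). From the point at 98% of that stretch the energy has 21.8 kcal/mol yet to fall to the minimum at the product end of the path. The whole step comes out with a reaction energy of -24.8 kcal/mol at B3LYP-D3(BJ)/def2-SVP in the gas phase, in electronic energy, between the minima at the two ends of the path. A basis as small as def2-SVP describes oxidised sulfur poorly. With the geometries unchanged, a better level, ωB97M-V/def2-TZVP, gives this step a reaction energy of -17.9 kcal/mol.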